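`C[Si](C)(C)C[C:2]1=[CH:1][C@H:6](C)[O:5]1>>C[Si](C)(C)C[C:2](/[CH:1]=[CH:6]/C)=[O:5]`

`C[C@H:6]1[CH:1]=[C:2]([N+](=O)[O-])[O:5]1>>C/[CH:6]=[CH:1]/[C:2]([N+](=O)[O-])=[O:5]`

Taken from left to right as drawn, the one reaction is a four-electron ring opening of a 2H-oxete and so is the other.

One swap separates the two: the (trimethylsilyl)methyl member carries a (trimethylsilyl)methyl group on C2, and the nitro member carries a nitro group there. Left-hand side, both members: a four-membered ring of O5, C2, C1 and C6, with a methyl group on C6, which is a stereocentre on this side alone. Right-hand side, both members: an open chain ending in that methyl group, with C2 as a carbonyl carbon and a trans double bond along the chain. The bookkeeping is the same for both members. O5-C6 breaks, and the ring is gone. No pair of atoms is newly joined on the right. O5-C2 rises to a double bond. C1-C6 rises to a double bond. C2-C1 drops to a single bond. Now the place of the changed group. C2 is itself an atom whose bonds change, and it bears the group on both sides. In the (trimethylsilyl)methyl member a methylene carbon is attached to C2, and the silicon sits on that methylene. In the nitro member the nitrogen is attached straight to C2.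

A difference of 1.0 kcal/mol or less is too close to call; above that, the lower reaction energy is the more negative or less positive one; for both members the reaction energy is taken between the reactant and the product, each at its lowest located minimum, right-hand side less left-hand side; reactants and products keep the structures optimised at B3LYP-D3(BJ)/def2-SVP, at whichever level their energy is computed; what is compared throughout is the electronic reaction energy in the gas phase.

The (trimethylsilyl)methyl member's reaction energy at B3LYP/def2-SVP amounts to -27.5 kcal/mol, the nitro member's to -34.4 kcal/mol, so that the nitro member lies 6.9 kcal/mol lower.

For the reaction energy at B3LYP-D3(BJ)/def2-SVP the calculation returns -28.2 kcal/mol for the (trimethylsilyl)methyl member and -34.7 kcal/mol for the nitro member; the nitro member's reaction energy is the lower of the two, by 6.5 kcal/mol.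

Subtracting the (trimethylsilyl)methyl member's reaction energy from the nitro member's gives the energy of a formal exchange: the nitro member's reaction forwards, the (trimethylsilyl)methyl member's backwards.

The step from B3LYP/def2-SVP to B3LYP-D3(BJ)/def2-SVP changes the reaction energy of the (trimethylsilyl)methyl member by -0.7 kcal/mol and that of the nitro member by -0.3 kcal/mol: the difference goes from -6.9 kcal/mol to -6.5 kcal/mol, a change of 0.4 kcal/mol.

The count for this class covers 368 pairs built from 264 reactions: the median shift of a reaction energy is 0.6 kcal/mol in size, the median change of a difference 0.3 kcal/mol; eight in ten differences change by 0.6 kcal/mol or less; a lower member is named at B3LYP/def2-SVP in 310 pairs; at B3LYP-D3(BJ)/def2-SVP that member stays lower in 297, gives way in none, and the call is too close in 13; this pair is part of that count.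

Given a further pair from this class, estimate the difference at B3LYP-D3(BJ)/def2-SVP by the one at B3LYP/def2-SVP; eight times out of ten the two lie within 0.6 kcal/mol; the lower member stays the lower in 297 of 310 pairs that can be ranked; one reaction energy alone shifts by 0.6 kcal/mol in the median, at least double the 0.3 kcal/mol of a difference; the counts compare one setting with the other and give no verdict on either level.

The rule, applied to this pair, misses by 0.4 kcal/mol, within the 0.6 kcal/mol allowed; and the nitro member keeps the lower reaction energy from B3LYP/def2-SVP to B3LYP-D3(BJ)/def2-SVP.

How often such an estimate holds was counted on some computed cases of the class; for further cases it may hold less often.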